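Groups on the reacting atoms in `C[C:2](/[CH:1]=[N:9]/c1ccc(Cl)cc1)=[N+:3]=[N-:6]>>C[c:2]1[cH:1][n:9](-c2ccc(Cl)cc2)[n:6][n:3]1`: a methyl group sits on C2, a hydrogen on C1, and the para-chlorophenyl group on N9. C2 is the diazo carbon, joined to N3, and N3 is joined to the terminal nitrogen N6. C1 is the imine carbon, joined to C2 on one side and double-bonded to N9 on the other. Read along the chain, the atoms run N6, N3, C2, C1, N9, with the formal plus charge on N3 and the formal minus charge on N6. N9 has no formal charge.

What has to happen to get from the left side of the arrow to the right? The two ends of that chain have to meet. N9-N6 is the one new bond, and no bond breaks. The same atoms stand on both sides, so this is an isomerisation of a single molecule: no partner comes in and nothing leaves. The product is a triazole, a ring of five atoms with three nitrogens in a row and two carbons next to each other. It carries no formal charges. The aryl group ends up on a ring nitrogen, and the chlorophenyl ring itself is the same on both sides. In a Kekulé drawing of the triazole, C1-C2 gains double-bond character, and N9-C1 and C2-N3 drop to single bonds.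

No structure was relaxed in a solvent: each number there rests on single points at the gas-phase geometries and is set against the gas phase; energies are electronic, at B3LYP-D3(BJ)/def2-SVP, the barrier counted from the minimum at the reactant end of the path; 0.5 kcal/mol or less counts as about the same. The calculation finds for this ring closure a barrier of 6.7 kcal/mol in the gas phase. In the conductor-like model acetonitrile raises the barrier by 0.8 kcal/mol and toluene raises it by 0.5 kcal/mol: the second counts as about the same as in the gas phase. In SMD acetonitrile raises the barrier by 0.2 kcal/mol and toluene lowers it by 0.2 kcal/mol: both count as about the same as in the gas phase. C1 bears its hydrogen and C2 its methyl group on both sides of the arrow. For toluene SMD leaves the barrier 0.7 kcal/mol below the conductor-like model's, the larger of the two gaps between the models. N6 and N9 are the two ends of the chain that closes. Charges are IAO charges. The labelled atoms are the imine carbon C1, the diazo carbon C2, the inner diazo nitrogen N3, the terminal diazo nitrogen N6 and the imine nitrogen N9; at them N9-N6 forms, C1-C2 gains double-bond character, N9-C1 and C2-N3 drop to single bonds, and N3-N6 changes its bond order. Signs aside, the labelled atoms bear 0.25 e less charge at the transition state than at the reactant end of the path. Of every 100 steps computed alike whose labelled atoms bear over 0.10 e less charge, signs aside, at the transition state, acetonitrile in the conductor-like model lowers the barrier in 31, leaves it about the same in 35 and raises it in 34: this step is one of the 34 with the higher barrier; in SMD acetonitrile leaves this step's barrier about the same.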